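`CC(C)(C)[CH:1]=[C:6]=O.CC(C)=[C:7]=[O:5]`

Two ketenes meet here. On one, C1 bears a tert-butyl group and a hydrogen and is bonded to the ketene carbon C6, which carries its own oxygen. On the other, the ketene carbon C7 bears the oxygen O5 and has as its neighbour a carbon with two methyl groups. The reaction as drawn is `CC(C)(C)[CH:1]=[C:6]=O.CC(C)=[C:7]=[O:5]>>CC(C)=[C:7]1[C@@H:1](C(C)(C)C)[C:6](=O)[O:5]1`. As drawn, from left to right, this step is a [2+2] cycloaddition of two ketenes to a 4-alkylidene beta-lactone (the diketene type). C1-C7 and C6-O5 are the new bonds. C1-C6 drops to a single bond, and C7-O5 drops to a single bond as well. The product as drawn has a four-membered ring of C1, C6, O5 and C7, with the tert-butyl group on C1 and the two methyl groups on the carbon double-bonded to C7.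

The saddle point and the minima on both sides were optimised at B3LYP-D3(BJ)/def2-SVP; every other level here is a single point on those structures. How high is the barrier at that level, and what is the reaction energy? What does each other level give for the same two numbers? Barriers are counted from the separated molecules; unless something else is named they are given in electronic energy, in the gas phase, at B3LYP-D3(BJ)/def2-SVP.

The calculation gives the step a barrier of 22.1 kcal/mol in electronic energy above the separated molecules at B3LYP-D3(BJ)/def2-SVP in the gas phase. The step also carries a reaction energy of -34.7 kcal/mol in electronic energy between the separate, relaxed molecules of the two sides at B3LYP-D3(BJ)/def2-SVP in the gas phase.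

Now take the other basis sets of this functional in turn. With the first of them the step shows a barrier of 19.7 kcal/mol in electronic energy above the separated molecules at B3LYP-D3(BJ)/6-31G(d)//B3LYP-D3(BJ)/def2-SVP in the gas phase. The same single point yields a reaction energy of -36.2 kcal/mol in electronic energy between the separate, relaxed molecules of the two sides at B3LYP-D3(BJ)/6-31G(d)//B3LYP-D3(BJ)/def2-SVP in the gas phase. In electronic energy in the gas phase, the change from B3LYP-D3(BJ)/def2-SVP to B3LYP-D3(BJ)/6-31G(d)//B3LYP-D3(BJ)/def2-SVP lowers the barrier, counted from the separated molecules, by 2.3 kcal/mol. The second basis set gives a barrier of 24.4 kcal/mol in electronic energy above the separated molecules at B3LYP-D3(BJ)/def2-TZVP//B3LYP-D3(BJ)/def2-SVP in the gas phase. A reaction energy of -27.5 kcal/mol in electronic energy between the separate, relaxed molecules of the two sides at B3LYP-D3(BJ)/def2-TZVP//B3LYP-D3(BJ)/def2-SVP in the gas phase goes with that barrier. In electronic energy in the gas phase, the change from B3LYP-D3(BJ)/def2-SVP to B3LYP-D3(BJ)/def2-TZVP//B3LYP-D3(BJ)/def2-SVP raises the barrier, counted from the separated molecules, by 2.3 kcal/mol.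

Next comes another functional, with a basis set already met: the step has a barrier of 22.9 kcal/mol in electronic energy above the separated molecules at M06-2X/6-31G(d)//B3LYP-D3(BJ)/def2-SVP in the gas phase. Beside that barrier stands a reaction energy of -40.4 kcal/mol in electronic energy between the separate, relaxed molecules of the two sides at M06-2X/6-31G(d)//B3LYP-D3(BJ)/def2-SVP in the gas phase. In electronic energy in the gas phase, the change from B3LYP-D3(BJ)/def2-SVP to M06-2X/6-31G(d)//B3LYP-D3(BJ)/def2-SVP moves the barrier, counted from the separated molecules, by 0.9 kcal/mol, which counts as about the same.

The last functional comes with two basis sets. For the first, the calculation finds a barrier of 25.5 kcal/mol in electronic energy above the separated molecules at ωB97X-D/6-311+G(d,p)//B3LYP-D3(BJ)/def2-SVP in the gas phase. Its companion figure is a reaction energy of -34.6 kcal/mol in electronic energy between the separate, relaxed molecules of the two sides at ωB97X-D/6-311+G(d,p)//B3LYP-D3(BJ)/def2-SVP in the gas phase. In electronic energy in the gas phase, the change from B3LYP-D3(BJ)/def2-SVP to ωB97X-D/6-311+G(d,p)//B3LYP-D3(BJ)/def2-SVP raises the barrier, counted from the separated molecules, by 3.5 kcal/mol. For the second, the computed step has a barrier of 25.9 kcal/mol in electronic energy above the separated molecules at ωB97X-D/def2-TZVP//B3LYP-D3(BJ)/def2-SVP in the gas phase. This single point carries a reaction energy of -34.1 kcal/mol in electronic energy between the separate, relaxed molecules of the two sides at ωB97X-D/def2-TZVP//B3LYP-D3(BJ)/def2-SVP in the gas phase. In electronic energy in the gas phase, the change from B3LYP-D3(BJ)/def2-SVP to ωB97X-D/def2-TZVP//B3LYP-D3(BJ)/def2-SVP raises the barrier, counted from the separated molecules, by 3.9 kcal/mol.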